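At the reactant end of the path, before any bond has started to change, one molecule stands alone, and the step as drawn runs `CS[C:6](=[S:8])[O:1][C:7](C)(C)[CH3:3]>>CS[C:6]([SH:8])=[O:1].C[C:7](C)=[CH2:3]`.

As drawn, from left to right, this step is a Chugaev elimination.

Read from the left, the reactant `CS[C:6](=[S:8])[O:1][C:7](C)(C)[CH3:3]` is a xanthate ester and carries no formal charge on any atom. Its thiocarbonyl carbon, C6, has three neighbours as drawn: the sulfur S8 by a double bond, the oxygen O1 by a single bond, and the sulfur of a methylthio group by a single bond. O1 links C6 to C7, the tertiary carbon of a tert-butyl group. C7 bears three carbons: C3 and two further methyl carbons, and these two remain methyl groups on C7 through the step. C3 is itself a methyl carbon, drawn no differently from the other two, and H3 is one of its three hydrogens. H3 thus stands on a carbon next to the carbon that bears oxygen, and S8 stands two bonds away from O1 by way of C6.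

Six bonds change in this step. One bond forms: H3-S8, which places H3 on sulfur. Two bonds break: H3-C3 and C7-O1. The remaining three stay in place with a new order: C3-C7 rises to a double bond, O1-C6 rises to a double bond, and C6-S8 drops to a single bond.

The right-hand side holds two molecules. The alkene `C[C:7](C)=[CH2:3]` is isobutene, with C3 as its methylene end and C7 bearing the two methyl groups it bore in the reactant. The other product, `CS[C:6]([SH:8])=[O:1]`, has O1 as the carbonyl oxygen on C6, S8 as a thiol sulfur carrying the former H3, and the methylthio group still on C6.

At the saddle point, the reacting atoms H3, S8, C6, O1, C7 and C3 form a ring of six atoms. Outside that ring, C6 carries the methylthio group, C7 the two methyl groups, and C3 its two other hydrogens.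

The drawn ends fix which bonds change; the extent of each change at the saddle point belongs to the path followed from there down to both ends.

A bond's progress is the share made of its change in Wiberg bond order from end to end of the path; the energies, electronic, in the gas phase, at B3LYP-D3(BJ)/def2-SVP, count from the minimum at the reactant end of the path.

29.7 kcal/mol up to the saddle point, +9.6 kcal/mol from end to end of the path.

At the saddle point H3-S8 measures 1.87 Å (bond order 0.28), H3-C3 measures 1.22 Å (bond order 0.63) and C7-O1 measures 2.26 Å (bond order 0.18).

48%: so far, on the mean, the three forming and breaking bonds have come at the saddle point; over 42 steps of the class, computed alike, the median is 45%, and the middle eight tenths run from 40% to 50%: this step lies inside that span.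

Up to a reaction energy of +2.6 kcal/mol, their median, these steps make up the half with the lower reaction energies, with saddle points at a median of 41%; the other half at 48%: in this class the bonds have come less far at the saddle points of the steps with the lower reaction energies; this step is of the half with the higher reaction energies.

Three classes, computed alike and ordered by their median reaction energies, each with that median and, behind it, the median of how far the bonds have come at its saddle points: 258 steps of the kind a 1,3-dipolar cycloaddition of an azomethine ylide to an alkene: -43.0 kcal/mol, 27%; 94 steps of the kind a six-electron ring closure of a dienylketene to a cyclohexa-2,4-dienone: -28.2 kcal/mol, 28%; this step's own class, 42 steps: +2.6 kcal/mol, 45%.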